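`C[C:1](=O)[O:4]/[CH:7]=[C:2](/CC#N)[C:8](C)=[O:3]>>C[C:1](=O)[O:3]/[C:8](C)=[C:2](/CC#N)[CH:7]=[O:4]`

`C[C:1](=O)[O:4]/[CH:7]=[C:2](/Br)[C:8](C)=[O:3]>>C[C:1](=O)[O:3]/[C:8](C)=[C:2](/Br)[CH:7]=[O:4]`

The two reactions drawn here belong to one class: read from left to right, each is a 1,5-shift of an acyl group between the two oxygens of an enol ester of a 1,3-dicarbonyl compound.

The cyanomethyl member and the bromo member share the same working parts. An acetyl group, with C1 as its carbonyl carbon, sits on the enol oxygen O4. O4 is joined to C7, which bears one hydrogen and is double-bonded to C2. C2 is joined to C8, a ketone carbon that carries a methyl group and the carbonyl oxygen O3. In both members the acetyl group crosses from one oxygen to the other: O3-C1 forms and O4-C1 breaks. The chain between the two oxygens rearranges in the same step: C7-O4 rises to a double bond, O3-C8 drops to a single bond, C8-C2 rises to a double bond and C2-C7 drops to a single bond. The one change between the members is the group on C2: a cyanomethyl group in the cyanomethyl member, a bromine atom in the bromo member. C2 is the middle carbon of the chain O4, C7, C2, C8, O3, and it is an end of neither O3-C1 nor O4-C1. Each product is again an enol acetate, now with the acetyl group on O3 at C8, and C7 is an aldehyde carbon with O4 as its carbonyl oxygen.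

All barriers here are electronic energies from one level, B3LYP-D3(BJ)/def2-SVP; which barrier is the lower is said only for gaps over 1.0 kcal/mol; either member's barrier starts from the reactant at its lowest located minimum; each structure is the one optimised in the gas phase, and the solvent model is laid on it by a single point.

In the gas phase, the cyanomethyl member has a barrier of 18.0 kcal/mol and the bromo member one of 14.3 kcal/mol; the gap is 3.7 kcal/mol, and the lower barrier is the bromo member's.

The barriers in a conductor-like polarizable continuum model of acetonitrile are 18.0 kcal/mol for the cyanomethyl member and 17.1 kcal/mol for the bromo member; at 0.9 kcal/mol apart the two are too close to call.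

The change from the gas phase to the conductor-like model of acetonitrile moves the cyanomethyl member's barrier by 0.0 kcal/mol and the bromo member's by +2.8 kcal/mol: the gap (the bromo member's barrier less the cyanomethyl member's) goes from -3.7 kcal/mol to -0.9 kcal/mol and so moves by 2.8 kcal/mol.

With 311 pairs of 235 reactions of this class counted, barriers move by 0.5 kcal/mol in the median, gaps by 0.3 kcal/mol, each taken without its sign; in eight of ten pairs the gap moves by 0.8 kcal/mol at most; where the gap is called in the gas phase, in 175 pairs, the order holds in the conductor-like model of acetonitrile in 149, turns in none and is too close to call in 26; the count holds this pair too.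

When a further pair of the class is taken up, take the gap in the gas phase as the estimate of the gap in the conductor-like model of acetonitrile, usually to within 0.8 kcal/mol; the barriers themselves move somewhat further: 0.5 kcal/mol in the median against 0.3 kcal/mol, less than twice as far; the 0.8 kcal/mol comes from the spread of the gaps' moves and holds nothing of the error of the continuum model.

Worked on this pair: a move of 2.8 kcal/mol, beyond the 0.8 kcal/mol that eight of ten keep; the bromo member has the lower barrier in the gas phase; in the conductor-like model of acetonitrile the two are too close to call.

How often such an estimate holds was counted on some computed cases of the class; for further cases it may hold less often.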